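`CC(=O)OC[C:8]1=[CH:1][C@@H:2]([B:9]2OCCO2)[CH:4]=[CH:3]1`

The molecule is built on a five-membered carbon ring that holds two double bonds. A second five-membered ring, made of one boron, two oxygens and two methylene carbons, is attached to the carbon ring through its boron atom. An acetate ester, linked through a methylene group, is the remaining substituent on the carbon ring. Labels fix the positions. C2 is the ring carbon that carries B9 and one hydrogen, and it is the only saturated carbon of the ring. Its two ring neighbours are C1 and C4. C1 is doubly bonded to C8, the ring carbon that bears the ester side chain; C4 is doubly bonded to C3, and C3 is joined to C8. C1, C3 and C4 carry one hydrogen each. B9 is therefore bound to a carbon with a doubly bonded carbon on each side.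

The step as drawn is `CC(=O)OC[C:8]1=[CH:1][C@@H:2]([B:9]2OCCO2)[CH:4]=[CH:3]1>>CC(=O)OC[C:8]1=[CH:3][C@H:4]([B:9]2OCCO2)[CH:2]=[CH:1]1`. As drawn, from left to right, this step is a [1,5]-sigmatropic shift of a boryl group around a cyclopentadiene ring. The two sides of this step are mirror images of one molecule, which a drawing without stereo marks does not show: the step is degenerate.

Read from the drawing, B9-C4 forms and B9-C2 breaks: the boryl group leaves C2 for its ring neighbour C4. The ring double bonds shift as well: C8-C1 drops to a single bond, C2-C1 rises to a double bond, C4-C3 drops to a single bond and C3-C8 rises to a double bond. On the right-hand side, C4 carries B9 and one hydrogen, and C2 carries one hydrogen. C8 keeps the ester side chain on both sides.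

The level is B3LYP-D3(BJ)/def2-SVP in the gas phase, the energies are given in electronic energy and a barrier is counted from the minimum at the reactant end of the path, unless something else is named. The bond orders are of Wiberg's kind, in the IAO basis and the charges are IAO charges. The atoms to follow along the path are B9, C2 and C4, and the pair of bonds to read is B9-C4 and B9-C2. At 2% of the stretch of the path in which the bonds change, the electronic energy at B3LYP-D3(BJ)/def2-SVP in the gas phase is 1.7 kcal/mol above the minimum at the reactant end of the path, with B9-C4 at 2.22 Å (bond order 0.12), B9-C2 at 1.59 Å (0.84). Where does the transition state lie? The transition state is reached at 49% of the stretch of the path in which the bonds change. What lengths and bond orders do B9-C4 and B9-C2 have at that position? At 49% of the stretch of the path in which the bonds change, the electronic energy at B3LYP-D3(BJ)/def2-SVP in the gas phase is 10.9 kcal/mol above the minimum at the reactant end of the path, with B9-C4 at 1.75 Å (bond order 0.53), B9-C2 at 1.78 Å (0.50). What share of the change in bond order has been made at the transition state? The two forming and breaking bonds have made 52% of their change in bond order at the transition state, on average: by that measure (under 40% early, over 60% late) it is central; where it lies on the way, in per cent of the stretch, is another measure. How high is the barrier? The calculation gives a 10.9 kcal/mol barrier at B3LYP-D3(BJ)/def2-SVP in the gas phase, in electronic energy, above the minimum at the reactant end of the path. Beside it stands an 11.1 kcal/mol barrier at ωB97M-V/def2-TZVP//B3LYP-D3(BJ)/def2-SVP in the gas phase, in electronic energy, above the minimum at the reactant end of the path. The path runs in one stage.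

Then the bond to look at is B9-C2, with B9-C4 beside it. At 77% of the stretch of the path in which the bonds change, the electronic energy at B3LYP-D3(BJ)/def2-SVP in the gas phase is 5.8 kcal/mol above the minimum at the reactant end of the path, with B9-C4 at 1.61 Å (bond order 0.80), B9-C2 at 2.09 Å (0.19). The point at 77% of that stretch is not the path's end: its energy stands 6.4 kcal/mol above the minimum at the product end of the path. The step has a -0.6 kcal/mol reaction energy at B3LYP-D3(BJ)/def2-SVP in the gas phase, in electronic energy, between the minima at the two ends of the path.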